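The reactant end of this path holds two separate molecules, with every bond still as drawn. One molecule, `CCC[C:4](=[C:8]=[O:9])[C:3](C)=[O:5]`, carries a ketene unit: C4 is doubly bonded to C8, and C8 is doubly bonded to O9. The same C4 bears a propyl chain and an acetyl group, whose carbonyl carbon is C3 and whose carbonyl oxygen is O5. The other molecule, `C[C:7](=[O:1])C(F)(F)F`, is a ketone: its carbonyl carbon C7 bears a methyl group and a trifluoromethyl group, and its carbonyl oxygen is O1. The step as drawn is `CCC[C:4](=[C:8]=[O:9])[C:3](C)=[O:5].C[C:7](C(F)(F)F)=[O:1]>>CCC[C:4]1=[C:3](C)[O:5][C@:7](C)(C(F)(F)F)[O:1][C:8]1=[O:9]`. The step drawn here, read from left to right, is a [4+2] cycloaddition of an alpha-oxoketene with a carbonyl compound to a 1,3-dioxin-4-one.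

The drawn product holds a six-membered ring. Its two new links are O5-C7, which forms between the acetyl oxygen and the ketone carbon, and C8-O1, which forms between the ketene carbon and the ketone oxygen. In the same step C3-C4 rises to a double bond, while O5-C3, C4-C8 and C7-O1 each drop to a single bond. Three things remain open from the drawing: how high the barrier stands, where the transition state lies, and whether the two new bonds change together or one after the other.

In what comes, the level is B3LYP-D3(BJ)/def2-SVP in the gas phase and the energies are given in electronic energy, unless something else is named; a barrier is counted from the complex of the two partners. Bond orders are Wiberg bond orders in the IAO basis. The atoms to watch are O5 and C7, and C8 and O1. 1% into the stretch of the path in which the bonds change, the electronic energy at B3LYP-D3(BJ)/def2-SVP in the gas phase stands at 4.9 kcal/mol above the complex of the two partners; O5-C7 is 2.37 Å long (bond order 0.07), C8-O1 is 2.52 Å long (0.04).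

Where does the transition state lie? The transition state lies at 42% of the stretch of the path in which the bonds change. How far have the bond changes come there? Judged by how far the bond changes have come, the transition state is early. How high is the climb to it? The calculation finds a 7.1 kcal/mol barrier in electronic energy above the complex of the two partners at B3LYP-D3(BJ)/def2-SVP in the gas phase. Beside it stands a 10.1 kcal/mol barrier in electronic energy above the complex of the two partners at ωB97M-V/def2-TZVP//B3LYP-D3(BJ)/def2-SVP in the gas phase.

The pair to read now is O5-C7 and C8-O1. 42% into the stretch of the path in which the bonds change, the electronic energy at B3LYP-D3(BJ)/def2-SVP in the gas phase stands at 7.1 kcal/mol above the complex of the two partners; O5-C7 is 2.07 Å long (bond order 0.22), C8-O1 is 2.11 Å long (0.19). The point at 42% of that stretch is not the path's end: its energy stands 33.2 kcal/mol above the minimum at the product end of the path. Next comes a reaction energy of -26.1 kcal/mol in electronic energy between the minima at the two ends of the path at B3LYP-D3(BJ)/def2-SVP in the gas phase.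

Do the two new bonds change together or one after the other? Along the path O5-C7 and C8-O1 change together. In figures, O5-C7 reaches half of its change at 62% of the stretch of the path in which the bonds change, and C8-O1 reaches half of its change at 66% of that stretch. Which of the two has come further at the transition state? O5-C7 and C8-O1 are about equally far along at the transition state.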